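I start with what is drawn. The first molecule is `C[C:1]#[N+:9][CH2-:5]`. C1 carries a methyl group and is tied to N9 by a triple bond. N9 bears the formal positive charge. It also holds C5, a bare methylene end with the formal negative charge. The second molecule is the alkene `COC[C:7](C)=[CH2:3]`. C3 is a terminal methylene carbon. C7 carries a methyl group and a methoxymethyl group, and it has no hydrogen. The ether oxygen sits one carbon away from C7, outside the bonds that change. So the two ends of this double bond are plainly different.

Now the fork. Two bonds form on either path, and C1 and C5 each need an alkene carbon. There are two ways to pair them. I take the first path, named substituted carbon at unsubstituted carbon. It is drawn as `C[C:1]#[N+:9][CH2-:5].COC[C:7](C)=[CH2:3]>>COC[C@@:7]1(C)[CH2:5][N:9]=[C:1](C)[CH2:3]1`. Here C1-C3 forms and C5-C7 forms, and the product is `COC[C@@:7]1(C)[CH2:5][N:9]=[C:1](C)[CH2:3]1`. The second path is named substituted carbon at substituted carbon. Here C1-C7 forms and C5-C3 forms, and the product is `COC[C@@:7]1(C)[CH2:3][CH2:5][N:9]=[C:1]1C`. Each product is a five-membered ring holding one nitrogen and one carbon-nitrogen double bond. On both paths the alkene bond between C3 and C7 drops to a single bond. The paths differ in one thing: which end of the first molecule reaches C7.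

What would one expect from the structures alone? The forecaster reasoned that C5 would be the nucleophilic end and C1 the electrophilic end, which is probably mistaken, as the nucleophilic end of such a simple nitrile ylide is usually the nitrile carbon, C1. It reasoned that C3 would then be the better partner for C5, with the larger coefficient in the empty orbital and the less hindered position, though it was probably mistaken about that coefficient, which in such an alkene is usually larger on the substituted carbon, C7. From those premises, the forecaster argued that C5 attacking C7 would run against the polarization. The forecaster thought that a bond from the slender C1 to C7 would be tolerable. The forecaster expected that the substituted carbon at substituted carbon path would have the lower barrier.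

A word on the energies: unless the sentence names something else, read every energy as electronic energy at ωB97M-V/def2-TZVP on geometries from B3LYP-D3(BJ)/def2-SVP in the gas phase and every barrier as measured from the separated molecules. On the two barriers, the blind forecast that the substituted carbon at substituted carbon path would have the lower barrier does not hold: the barrier in electronic energy above the separated molecules at ωB97M-V/def2-TZVP//B3LYP-D3(BJ)/def2-SVP in the gas phase on the substituted carbon at unsubstituted carbon path, 8.1 kcal/mol, and that on the substituted carbon at substituted carbon path, 7.3 kcal/mol, are about the same.

I want the gap itself next. The barrier in electronic energy above the separated molecules at ωB97M-V/def2-TZVP//B3LYP-D3(BJ)/def2-SVP in the gas phase of the substituted carbon at substituted carbon path and that of the substituted carbon at unsubstituted carbon path lie 0.8 kcal/mol apart, which counts as about the same. Does either path stand apart on this energy? The substituted carbon at substituted carbon path and the substituted carbon at unsubstituted carbon path lie too close to name a winner.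

I move to the two ring products. The reaction energy in electronic energy between the separate, relaxed molecules of the two sides at ωB97M-V/def2-TZVP//B3LYP-D3(BJ)/def2-SVP in the gas phase on the substituted carbon at unsubstituted carbon path, -78.5 kcal/mol, and that on the substituted carbon at substituted carbon path, -77.5 kcal/mol, are about the same.

Now the transition states, and I need one convention for bonds and charges. By bond order is meant the Wiberg bond order in the IAO basis, by charge the IAO charge, at B3LYP-D3(BJ)/def2-SVP. Where on the way do the two saddle points sit? The transition state is early in both paths. I check the pair of new bonds on each path. At the transition state of the substituted carbon at unsubstituted carbon path, C1-C3 and C5-C7 are about equally far along. The other pair comes next. C5-C3 and C1-C7 are about equally far along at the transition state of the substituted carbon at substituted carbon path. I set the two paths side by side on the atoms of the first molecule as well. The two paths are about the same in the mean share of their change in bond order that the two forming bonds have made, the charge on C1, the charge on C5 and the synchronicity, all at the transition state.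

What remains is the alkene carbons, C3 and C7, and I read both on each path. The path that bonds C5 to C7 has a charge of -0.31 e on C3 at the transition state of the substituted carbon at unsubstituted carbon path and a charge of -0.03 e on C7. The path that bonds C5 to C3 has a charge of -0.33 e on C3 at the transition state of the substituted carbon at substituted carbon path and a charge of -0.01 e on C7.

I make one last pass over the barriers with the method that built the geometries. The barrier in electronic energy above the separated molecules at B3LYP-D3(BJ)/def2-SVP in the gas phase on the substituted carbon at unsubstituted carbon path, 5.0 kcal/mol, and that on the substituted carbon at substituted carbon path, 4.4 kcal/mol, are about the same.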